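`C[B:7](C)[C@H:9]1[CH:1]=[CH:5][CH:8]=[C:3]1c1ccc(Br)cc1>>C[B:7](C)[C@@H:1]1[CH:9]=[C:3](c2ccc(Br)cc2)[CH:8]=[CH:5]1`

`C[B:7](C)[C@H:9]1[CH:1]=[CH:5][CH:8]=[C:3]1C1CC1>>C[B:7](C)[C@@H:1]1[CH:9]=[C:3](C2CC2)[CH:8]=[CH:5]1`

Taken from left to right as drawn, the one reaction is a [1,5]-sigmatropic shift of a boryl group around a cyclopentadiene ring and so is the other.

The 4-bromophenyl member and the cyclopropyl member share a ring of five carbons with a dimethylboryl group on its one saturated carbon, on the left-hand side and on the right-hand side alike. On the left-hand side of each, B7 is bonded to C9, and the ring has its double bonds at C1-C5 and C8-C3. On the right-hand side of each, B7 is bonded to C1, and the ring has its double bonds at C9-C3 and C5-C8. Between the two sides, B7-C1 forms and B7-C9 breaks. C9-C3 rises to a double bond, and C5-C8 rises to a double bond. C1-C5 drops to a single bond, and C8-C3 drops to a single bond.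

The one group that is changed stands on C3: a 4-bromophenyl ring in the 4-bromophenyl member, a cyclopropyl ring in the cyclopropyl member. C3 carries that group on both sides, and C3 is itself an atom whose ring bonds change. On the left-hand side, C3 is bonded directly to C9, so the group stands next to the carbon that carries boron. On the right-hand side, C9 lies between C3 and C1, so C3 stands two bonds from the carbon that carries boron.

Neither the kind of energy nor the level changes: each number is an electronic reaction energy at B3LYP-D3(BJ)/def2-SVP; reaction energies are ranked with their signs, the more negative being the lower, and not ranked at 1.0 kcal/mol or less apart; reactants and products keep their gas-phase structures, and the solvent model is applied to these in a single-point calculation; both reaction energies are defined alike: the difference between the reactant and the product, each at its lowest located minimum, with the left-hand side subtracted.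

The reaction energies in the gas phase are 2.4 kcal/mol (the 4-bromophenyl member) and 1.1 kcal/mol (the cyclopropyl member); the difference comes to 1.3 kcal/mol, and the lower value belongs to the cyclopropyl member.

For the reaction energy in a conductor-like polarizable continuum model of acetonitrile the calculation returns 2.6 kcal/mol for the 4-bromophenyl member and 1.3 kcal/mol for the cyclopropyl member; the difference comes to 1.3 kcal/mol, and the lower value belongs to the cyclopropyl member.

On paper, the cyclopropyl member's reaction forwards and the 4-bromophenyl member's backwards add up to an exchange, whose energy is the cyclopropyl member's reaction energy less the 4-bromophenyl member's.

Between the gas phase and the conductor-like model of acetonitrile the shifts in reaction energy are +0.2 kcal/mol for the 4-bromophenyl member, +0.2 kcal/mol for the cyclopropyl member; the difference is -1.3 kcal/mol both times: unchanged to the tenth.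

In this class, where 65 pairs of 50 reactions are counted, by size, reaction energies shift by 0.2 kcal/mol in the median and differences change by 0.3 kcal/mol; eight in ten differences change by no more than 0.9 kcal/mol; a lower member is named in the gas phase in 47 pairs; in the conductor-like model of acetonitrile that member stays lower in 46, gives way in none, and the call is too close in 1; this pair was itself counted.

In the case of one more pair from this class, take the difference as it stands in the gas phase and use that value in the conductor-like model of acetonitrile: eight pairs out of ten stay within 0.9 kcal/mol; the ranking is kept in 46 of 47 ranked pairs; here the difference is no steadier than a single reaction energy, whose median shift is 0.2 kcal/mol against 0.3 kcal/mol; agreement between the two settings is counted; the accuracy of the continuum model is a separate matter.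

In this pair the difference is the same to the tenth at both settings, within the rule's 0.9 kcal/mol; the ranking is the same both times: the cyclopropyl member lies lower in the gas phase and in the conductor-like model of acetonitrile.

How often such an estimate holds was counted on some computed cases of the class; for further cases it may hold less often.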